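The forecaster thought first of a molecule falling apart into three in one cyclic event. The starting compound is `[H]/N=[C:4](\[NH2:9])[O:3][CH:6]=[O:1]`, and it ends as `[C-:6]#[O+:1]`, `N=[C:4]=[O:3]` and `[NH3:9]`. Read off the drawing, the formyl hydrogen H6 leaves C6 and goes to the amino nitrogen N9. The bond C6-O3 breaks, and C4-N9 breaks as well. That frees C6 with O1 as one fragment, C4 with O3 and the imino nitrogen as the second, and N9 with its hydrogens as the third.

The forecaster reasoned that the climb should be steep. It argued that the bond from the formyl carbon to its hydrogen is a strong one to pull apart. In the forecaster's view the amino nitrogen would be a poor taker of that hydrogen, and it thought that this nitrogen would give up its conjugation with the imino group as its bond to carbon stretches. The forecaster judged that several single bonds would have to lengthen in the same event, which it expected to be costly. For the geometry it expected the hydrogen to sit roughly midway between its old partner and its new one. The forecaster reasoned that a strong pull toward the products and a hard hydrogen transfer should offset each other, so that the saddle point would be central.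

Now to the optimised saddle point, where the reacting atoms H6, C6, O3, C4 and N9 form a ring of five. The travelling hydrogen starts from C6-H6 measuring 1.11 Å at the reactant end of the path. In the ring the calculation finds C6-H6 measuring 1.40 Å at the transition state. The forecast of 1.38 Å for C6-H6 came out 0.02 Å too short, which counts as a hit. On the other side of the hydrogen stands N9-H6 measuring 1.28 Å. About this new bond, the forecast of 1.32 Å for N9-H6 came out 0.04 Å too long, which counts as a hit. The two heavy-atom bonds show C6-O3 measuring 1.83 Å and C4-N9 measuring 1.54 Å.

How far has each bond come? A word on the bookkeeping: the charges are IAO charges and the bond orders are of Wiberg's kind, in the IAO basis, at B3LYP-D3(BJ)/def2-SVP. By that count, N9-H6 stands at 48% of its change in bond order at the transition state, and C6-H6 stands at 48% of its change in bond order. For the bond between formyl carbon and oxygen, C6-O3 stands at 52% of its change in bond order. For the amino group's link to carbon, C4-N9 stands at 30% of its change in bond order. On average the four forming and breaking bonds stand at 45% of their change in bond order. On the place of the saddle point along the way, the blind forecast that the transition state would be central holds: the saddle point is central.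

What remains is the height of the climb. The convention is this: unless something else is named, an energy here is an electronic energy at ωB97M-V/def2-TZVP on geometries from B3LYP-D3(BJ)/def2-SVP in the gas phase, and a barrier is counted from the minimum at the reactant end of the path. With a different functional on the same structures one gets a barrier in electronic energy above the minimum at the reactant end of the path at M06-2X/def2-TZVP//B3LYP-D3(BJ)/def2-SVP in the gas phase that comes to 51.0 kcal/mol. The reference value is a barrier in electronic energy above the minimum at the reactant end of the path at ωB97M-V/def2-TZVP//B3LYP-D3(BJ)/def2-SVP in the gas phase that comes to 48.8 kcal/mol. The blind forecast of 52.0 kcal/mol for the barrier in electronic energy above the minimum at the reactant end of the path at ωB97M-V/def2-TZVP//B3LYP-D3(BJ)/def2-SVP in the gas phase came out 3.2 kcal/mol too high.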